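`C1CC[S:5]C1.Clc1ccc([C:9](=[O:3])[O:8][OH:4])cc1`

Bonds to be made, S5-O4 and H4-O3, and bonds to be broken, O4-H4 and O4-O8: you can read all four off this reaction, `C1CC[S:5]C1.Clc1ccc([C:9](=[O:3])[O:8][OH:4])cc1>>C1CC[S:5](=[O:4])C1.Clc1ccc([C:9]([OH:3])=[O:8])cc1`. The step drawn here, read from left to right, is an oxidation of a sulfide or thiophene at sulfur by a peracid. What are the two molecules? On the left stands tetrahydrothiophene, a saturated five-membered ring of four methylene carbons and one sulfur, S5. What does S5 carry? Two ring carbons, and no oxygen. Its partner is para-chloroperbenzoic acid. Start at C9: this carbon is bonded to the benzene ring, which has its chlorine at the opposite ring position, and it has a double bond to O3 and a single bond to O8. O8 is bonded to O4, and O4 bears H4. Neither molecule carries a formal charge.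

Now follow the labels. How many oxygens does the peracid bring? Three: O3, O8 and O4. O4 is the one that passes to sulfur: S5-O4 forms and O4-O8 breaks. And H4? O4-H4 breaks and H4-O3 forms, so the hydrogen ends on the oxygen that was doubly bonded to C9. That leaves C9 itself: O8-C9 rises to a double bond and C9-O3 drops to a single bond. Which bonds stay untouched? The carbon-sulfur bonds of the five-membered ring, the benzene ring and the carbon-chlorine bond. On the right you have a sulfoxide, with S5 now bearing O4, and para-chlorobenzoic acid, with C9 now bearing a carbonyl oxygen, O8, and a hydroxyl oxygen, O3.

Counted from the complex of the two partners: electronic energies, gas phase, geometries from B3LYP-D3(BJ)/def2-SVP throughout. Counted from the separated molecules this step's barrier at B3LYP-D3(BJ)/def2-SVP is 1.2 kcal/mol: the two first bind to a complex 11.2 kcal/mol below them, and it is from that complex that the climb to the saddle point starts; so the barriers here count from it. The depth of the complex is no sharp number here: in a double-zeta basis close partners borrow each other's basis functions, and that lowers both the complex and the transition state by a few kcal/mol against the separated molecules. At B3LYP-D3(BJ)/def2-SVP this step's barrier is 12.4 kcal/mol, at B3LYP-D3(BJ)/def2-TZVP 9.3 kcal/mol: a move by -3.1 kcal/mol. Over 75 steps of the class, computed alike, that change has a median of -3.3 kcal/mol; its middle eight tenths run from -4.7 kcal/mol to -2.0 kcal/mol: this step lies inside that span. For a next step of this class computed alike: add the class's median to the barrier at B3LYP-D3(BJ)/def2-SVP and allow for 1.4 kcal/mol: in eight of ten or more of these steps the sum lay that near the barrier at B3LYP-D3(BJ)/def2-TZVP. This step's own sum, 9.1 kcal/mol, misses its barrier at B3LYP-D3(BJ)/def2-TZVP by 0.2 kcal/mol: within the allowance; with nothing added the two barriers lie 3.1 kcal/mol apart; this step is itself among the 75 steps counted.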